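Which bonds have to be made and broken in `C[C:9]1(C)[O:1][CH:8]=[C:3]1C(F)(F)F>>C[C:9](C)=[C:3](C(F)(F)F)[CH:8]=[O:1]`? O1-C9 breaks, and the drawing shows no new bond between atoms that were apart. O1-C8 rises to a double bond, C3-C9 rises to a double bond, and C8-C3 drops to a single bond. The four-membered ring of the reactant holds O1, C8, C3 and C9. C9 carries two methyl groups, and C3 carries the trifluoromethyl group. In the product the ring is gone, and C8 is a carbonyl carbon bonded to O1 and to C3.

As drawn, from left to right, this step is a four-electron ring opening of a 2H-oxete.

What has to be known before any barrier for this step can be weighed? Two things: which structures were optimised, and at which level. The saddle point and the minima on both sides were optimised at B3LYP-D3(BJ)/def2-SVP, and every other level in this text is a single point on those structures. The level is B3LYP-D3(BJ)/def2-SVP in the gas phase, the energies are given in electronic energy and a barrier is counted from the reactant at its lowest located minimum, unless something else is named. Three questions are open. How high is the barrier at the level of the geometry? What does each of the other levels give for the same structures? And how far does each of them stand from the geometry's own level?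

The barrier is the first thing to pin down, level by level. Level after level on the same structures (the saddle point and the minima on both sides, from B3LYP-D3(BJ)/def2-SVP), the barrier in electronic energy above the reactant at its lowest located minimum in the gas phase reads 23.0 kcal/mol at B3LYP-D3(BJ)/def2-SVP, 21.3 kcal/mol at B3LYP-D3(BJ)/def2-TZVP, 30.4 kcal/mol at M06-2X/6-31G(d), 27.0 kcal/mol at PBE0-D3(BJ)/def2-SVP, 28.1 kcal/mol at ωB97X-D/def2-SVP and 26.9 kcal/mol at ωB97X-D/def2-TZVP.

A barrier leaves the product's side of the step unknown. How much energy does the opening release, level by level, on those same structures? The calculation arrives at a reaction energy of -21.1 kcal/mol between the reactant and the product, each at its lowest located minimum, in electronic energy at B3LYP-D3(BJ)/def2-SVP in the gas phase. Beside it stands a reaction energy of -21.0 kcal/mol between the reactant and the product, each at its lowest located minimum, in electronic energy at B3LYP-D3(BJ)/def2-TZVP//B3LYP-D3(BJ)/def2-SVP in the gas phase. The next single point yields a reaction energy of -16.7 kcal/mol between the reactant and the product, each at its lowest located minimum, in electronic energy at PBE0-D3(BJ)/def2-SVP//B3LYP-D3(BJ)/def2-SVP in the gas phase. After that comes a reaction energy of -17.0 kcal/mol between the reactant and the product, each at its lowest located minimum, in electronic energy at ωB97X-D/def2-SVP//B3LYP-D3(BJ)/def2-SVP in the gas phase, and then a reaction energy of -16.7 kcal/mol between the reactant and the product, each at its lowest located minimum, in electronic energy at ωB97X-D/def2-TZVP//B3LYP-D3(BJ)/def2-SVP in the gas phase. The remaining single point supplies a reaction energy of -18.8 kcal/mol between the reactant and the product, each at its lowest located minimum, in electronic energy at M06-2X/6-31G(d)//B3LYP-D3(BJ)/def2-SVP in the gas phase.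

That leaves the third question: what separates each barrier from the one at the geometry's own level, in sign and in size? Take the levels in the same order as before. From B3LYP-D3(BJ)/def2-SVP to B3LYP-D3(BJ)/def2-TZVP//B3LYP-D3(BJ)/def2-SVP the barrier, counted from the reactant at its lowest located minimum, falls by 1.7 kcal/mol; both barriers are in electronic energy in the gas phase. For the next level, from B3LYP-D3(BJ)/def2-SVP to PBE0-D3(BJ)/def2-SVP//B3LYP-D3(BJ)/def2-SVP the barrier, counted from the reactant at its lowest located minimum, rises by 4.0 kcal/mol; both barriers are in electronic energy in the gas phase. Turning to the following single point, from B3LYP-D3(BJ)/def2-SVP to ωB97X-D/def2-SVP//B3LYP-D3(BJ)/def2-SVP the barrier, counted from the reactant at its lowest located minimum, rises by 5.1 kcal/mol; both barriers are in electronic energy in the gas phase. On the same reckoning, from B3LYP-D3(BJ)/def2-SVP to ωB97X-D/def2-TZVP//B3LYP-D3(BJ)/def2-SVP the barrier, counted from the reactant at its lowest located minimum, rises by 3.9 kcal/mol; both barriers are in electronic energy in the gas phase. And for the remaining level, from B3LYP-D3(BJ)/def2-SVP to M06-2X/6-31G(d)//B3LYP-D3(BJ)/def2-SVP the barrier, counted from the reactant at its lowest located minimum, rises by 7.4 kcal/mol; both barriers are in electronic energy in the gas phase.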